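On seeing `c1(ccc([c:5]([O-:3])c1OC)C/C=C/c1ccccc1)OC.c1c(ccc([CH2:9][Br:6])c1)F>>c1c(ccc(c1)[CH2:9][O:3][c:5]1c(OC)c(ccc1C/C=C/c1ccccc1)OC)F.[Br-:6]`, the forecaster pictured O3 attacking C9 from the side opposite Br6 in a single step. What happens here is a halide displacement at carbon by an aryloxide. In the reactants O3 sits on the ring carbon C5 and bears the formal negative charge, while C9 carries Br6 and the fluorophenyl ring. As drawn, O3-C9 forms and C9-Br6 breaks.

The forecaster judged the nucleophile to be a stabilised aryloxide with its charge spread into the ring, and it reasoned that such an oxygen would be much less aggressive than an alkoxide. The forecaster thought that the neighbouring methoxy group would temper O3 slightly by its inductive pull. At C9 the ring's pi system should overlap the transition-state orbital, and that overlap should lower the barrier. Bromide should be a good leaving group, and the para fluorine was thought to have little net effect. The forecaster reasoned that a phenoxide is a stronger base than bromide, so the step should be clearly exothermic and the transition state early. Such a transition state should keep O3-C9 long and should stretch C9-Br6 only moderately. The forecaster thought that benzylic transition states tend to be somewhat loose, and it judged both distances to be fairly long. The forecaster reasoned that the partners would lose some soft-mode entropy on tightening, so the free-energy correction should add to the electronic barrier.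

Both geometries and energies stem from a neural network potential, OrbMol v2. The measure is gas-phase free energy (low modes treated after Grimme, 298 K, 1 atm), from the complex of the two partners, except where stated. The computation yields a 10.4 kcal/mol barrier; the blind forecast of 9.0 kcal/mol for the barrier lies 1.4 kcal/mol under the calculated value. The path began from one starting conformer.

Next come the bonds themselves. Bond orders (Wiberg) and charges stem from GFN2-xTB. The bonds at O3 and C9 show a bond order of 0.25 for O3-C9 at the saddle, a bond order of 0.50 for C9-Br6 and a bond order of 1.31 for C5-O3.

The geometries give the distances. The carbon-bromine bond has a C9-Br6 separation of 1.99 Å at the reactant end and C9-Br6 at 2.41 Å at the transition state. The guess of 2.30 Å for C9-Br6 is 0.11 Å shorter than the calculated value. The carbon-oxygen bond between the partners has O3-C9 measuring 1.44 Å at the product end and O3-C9 at 2.12 Å at the saddle point. The forecast of 2.05 Å for O3-C9 is 0.07 Å shorter than the calculated value. The potential was trained to match ωB97M-V with def2-TZVPD.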